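Methane adds across the vinyl carbodiimide in `[CH4:1].N=[C:8]=[N:2][CH:4]=[CH2:7]>>[H]/N=[C:8](\[N:2]=[CH:4]/[CH3:7])[CH3:1]`, giving one product molecule. How high is the barrier, and what are the C7-H1, C1-C8 and C1-H1 distances at the transition state? Give the answer in the following convention. The energies are electronic energies at B3LYP-D3/TZVP in the gas phase, each side as the set optimised it, each molecule on its own: the energies and the saddle point come from the RGD1 data set, which assigned the saddle point to this reaction with a trained classifier and reports no path followed from it at a DFT level. Ours are the bond orders (Wiberg, IAO basis) and the IAO charges, at B3LYP-D3(BJ)/def2-SVP on the set's geometries.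

Begin with the drawn structures. In the reactants, H1 sits on the methane carbon C1, and the other molecule is a chain: the terminal carbon C7 is double-bonded to C4, C4 is single-bonded to N2, and N2 is double-bonded to the central carbon C8, which carries a further double bond to an outer nitrogen. In the product, C1 is attached to C8, and the former H1 is attached to C7, which has become a methyl group. So C1-H1 breaks, while C1-C8 forms and C7-H1 forms. Within the chain, C7-C4 drops to a single bond, C4-N2 rises to a double bond, and C8-N2 drops to a single bond. The reacting atoms C1, H1, C7, C4, N2 and C8 close a ring of six atoms at the transition state.

Where do the methyl carbon and the hydrogen sit in that ring? The optimised saddle point has C7-H1 at 1.40 Å and C1-C8 at 2.13 Å and C1-H1 at 1.41 Å at the transition state. How far have the three forming and breaking bonds changed there? By bond order, on average the three forming and breaking bonds stand at 48% of their change in bond order, and this is a central transition state.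

What does it cost to pull apart a bond of methane in this ring? The calculation finds a barrier of 61.1 kcal/mol above the separate reactants. How does the product side compare in energy? The computed balance is a reaction energy of -16.2 kcal/mol. For the way back there is a reverse barrier of 77.3 kcal/mol above the product.

In short: a barrier of 61.1 kcal/mol above the separate reactants at B3LYP-D3/TZVP; C7-H1 at 1.40 Å and C1-C8 at 2.13 Å and C1-H1 at 1.41 Å at the transition state.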